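In the diene `C[C:1]1=[CH:4][CH:7]=[CH:8]C1` a methyl group sits on C1, one end of the four-carbon unit C1, C4, C7 and C8, while C8 at the other end carries only hydrogen. A ring methylene joins C1 and C8. In the alkene `[CH2:3]=[CH:2]C(N)=O` the primary amide group stands on C2, and C3 is a plain methylene end.

Which bonds must change to reach `C[C@@:1]12[CH:4]=[CH:7][C@@H:8]([CH2:3][C@H:2]1C(N)=O)C2`? C1-C2 forms and C8-C3 forms. C1-C4 drops to a single bond, C7-C8 drops to a single bond, C2-C3 drops to a single bond, and C4-C7 rises to a double bond. The reacting atoms form a ring of six atoms at the transition state, which is endo, with the diene s-cis. In the product the methyl-bearing C1 and the amide-bearing C2 are neighbours.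

How high is the barrier of this one saddle point, and what exactly does that word count? A convention comes before any number: barriers are counted from the separated molecules; unless something else is named they are given in electronic energy, in the gas phase, at ωB97M-V/def2-TZVP//B3LYP-D3(BJ)/def2-SVP. Under that convention the calculation finds a 12.2 kcal/mol barrier in electronic energy above the separated molecules at ωB97M-V/def2-TZVP//B3LYP-D3(BJ)/def2-SVP in the gas phase.

What does the zero-point energy do to this value? With it included, the climb comes out as a 14.4 kcal/mol barrier in electronic energy with zero-point energy above the separated molecules at ωB97M-V/def2-TZVP//B3LYP-D3(BJ)/def2-SVP in the gas phase.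

What is the next kind of energy? The enthalpy of activation is the difference in enthalpy between the transition state and the chosen starting point, that is, the electronic energy difference with zero-point and thermal terms included. For this step it amounts to a 13.4 kcal/mol barrier in enthalpy above the separated molecules at ωB97M-V/def2-TZVP//B3LYP-D3(BJ)/def2-SVP in the gas phase.

And the free energy? The computed value is a 28.0 kcal/mol barrier in free energy (harmonic, 1 atm) above the separated molecules at ωB97M-V/def2-TZVP//B3LYP-D3(BJ)/def2-SVP in the gas phase.

How does the treatment of the low modes matter? With that treatment changed, the same saddle point stands at a 28.2 kcal/mol barrier in free energy (low modes after Grimme, 1 atm) above the separated molecules at ωB97M-V/def2-TZVP//B3LYP-D3(BJ)/def2-SVP in the gas phase.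

What does the standard state change? In the other standard state the harmonic count is a 26.1 kcal/mol barrier in free energy (harmonic, 1 M) above the separated molecules at ωB97M-V/def2-TZVP//B3LYP-D3(BJ)/def2-SVP in the gas phase.

From where else can the count start? The two partners form a complex ahead of the saddle point, and from there the step has a 16.6 kcal/mol barrier in electronic energy above the complex of the two partners at ωB97M-V/def2-TZVP//B3LYP-D3(BJ)/def2-SVP in the gas phase. In free energy the same starting point leaves a 21.1 kcal/mol barrier in free energy (harmonic, 1 atm) above the complex of the two partners at ωB97M-V/def2-TZVP//B3LYP-D3(BJ)/def2-SVP in the gas phase.

How far apart do the two zeros lie at the level of the geometry? There, counted from the complex of the two partners the barrier in electronic energy at B3LYP-D3(BJ)/def2-SVP in the gas phase is 6.3 kcal/mol higher than counted from the separated molecules. One caution: in a basis of this size each partner borrows the other's basis functions once the two are close, which lowers the complex and the transition state by a few kcal/mol against the separated molecules (basis-set superposition).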